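The step is drawn as `COC(OC)[C:1]#[N+:4][N-:5]/[C:7](C1CC1)=[N:9]/C>>COC(OC)[c:1]1[n:9](C)[c:7](C2CC2)[n:5][n:4]1`. In the open chain on the left, C1 carries a carbon with two methoxy groups and is triple-bonded to N4, which bears a positive formal charge. Its neighbour N5 bears a negative formal charge and is bonded to C7. C7 carries a cyclopropyl group and is double-bonded to N9, which carries a methyl group. C1 and N9 therefore stand at the two ends of the chain. The step drawn here, read from left to right, is a ring closure of an N-imidoyl nitrile imine to a 4H-1,2,4-triazole. C1-N9 forms and joins these ends. The drawn structures also show that C1-N4 drops from a triple to a double bond, that N5-C7 gains double-bond character and that C7-N9 drops to a single bond. The three substituents stay where they are, on C1, C7 and N9. The product holds a five-membered ring and carries no formal charges.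

How high is the saddle point between the open chain and the ring? When the barrier of this saddle point is quoted, which number is meant, and how does that number move with the level of theory? How much energy separates the two ends of the path? What follows is electronic energy at ωB97M-V/def2-TZVP on geometries from B3LYP-D3(BJ)/def2-SVP in the gas phase, with each barrier counted from the minimum at the reactant end of the path, wherever nothing else is named. The closure of the ring meets a 4.0 kcal/mol barrier in electronic energy above the minimum at the reactant end of the path at ωB97M-V/def2-TZVP//B3LYP-D3(BJ)/def2-SVP in the gas phase.

One saddle point can carry several barrier values, even on unchanged geometries. On the geometries optimised at B3LYP-D3(BJ)/def2-SVP, the saddle point's and those of the minima on both sides, the barrier in electronic energy above the minimum at the reactant end of the path in the gas phase comes to 5.0 kcal/mol at B3LYP-D3(BJ)/def2-SVP, 5.3 kcal/mol at B3LYP/6-31G(d), 4.2 kcal/mol at B3LYP-D3(BJ)/6-31G(d) and 4.0 kcal/mol at ωB97M-V/def2-TZVP. Each shift can be counted against the level of the geometries themselves. Going from B3LYP-D3(BJ)/def2-SVP to B3LYP/6-31G(d)//B3LYP-D3(BJ)/def2-SVP, in electronic energy in the gas phase, moves the barrier, counted from the minimum at the reactant end of the path, by 0.3 kcal/mol: the two values count as about the same. Likewise, going from B3LYP-D3(BJ)/def2-SVP to B3LYP-D3(BJ)/6-31G(d)//B3LYP-D3(BJ)/def2-SVP, in electronic energy in the gas phase, moves the barrier, counted from the minimum at the reactant end of the path, by 0.8 kcal/mol: the two values count as about the same.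

The path ends at the ring. The step has a reaction energy of -58.6 kcal/mol in electronic energy between the minima at the two ends of the path at B3LYP-D3(BJ)/def2-SVP in the gas phase. The step shows a reaction energy of -65.8 kcal/mol in electronic energy between the minima at the two ends of the path at ωB97M-V/def2-TZVP//B3LYP-D3(BJ)/def2-SVP in the gas phase.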